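`N#Cc1ccc(-c2ccc(-[c:3]3[n:1][s:5][c:2](=O)[o:6]3)o2)cc1`

I begin at C3. It sits in a five-membered ring and carries a furan, and that furan carries a benzene ring with a cyano group at its far end. C3 is bonded to N1 and to O6. N1 sits between C3 and S5. S5 is bonded to C2. C2 holds a carbonyl oxygen and closes the ring through O6.

Now I write the step out: `N#Cc1ccc(-c2ccc(-[c:3]3[n:1][s:5][c:2](=O)[o:6]3)o2)cc1>>N#Cc1ccc(-c2ccc([C:3]#[N+:1][S-:5])o2)cc1.O=[C:2]=[O:6]`

The step drawn here, read from left to right, is a loss of carbon dioxide from a 1,3,4-oxathiazol-2-one to a nitrile sulfide.

I read the changes off the drawing. Two bonds break: C3-O6 and S5-C2. C2 leaves with O6 and the carbonyl oxygen as carbon dioxide. C3, N1 and S5 stay behind as a chain, and C3 and N1 share a triple bond in the drawn product. The furan, the benzene ring and the cyano group stand unchanged on both sides.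

How high is the climb? The forecaster reasoned that the barrier should come from disrupting the ring and from building that triple bond. The forecaster argued that the furan arm and the distal cyano group should ease the barrier.

Where does the step end? The forecaster reasoned that the very stable carbon dioxide should favour the product side. The forecaster argued that the lost ring and the nitrile sulfide should be a cost on that side. It concluded that the step would run downhill.

I need numbers now, so I fix the convention.

The level is ωB97M-V/def2-TZVP//B3LYP-D3(BJ)/def2-SVP in the gas phase and the energies are given in electronic energy, unless something else is named; a barrier is counted from the reactant at its lowest located minimum.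

I start from the bare saddle point, and the calculation places a barrier in electronic energy above the reactant at its lowest located minimum at ωB97M-V/def2-TZVP//B3LYP-D3(BJ)/def2-SVP in the gas phase that comes to 44.2 kcal/mol on this step.

The blind forecast of 32.0 kcal/mol for the barrier in electronic energy above the reactant at its lowest located minimum at ωB97M-V/def2-TZVP//B3LYP-D3(BJ)/def2-SVP in the gas phase came out 12.2 kcal/mol too low.

I go on kind by kind. With zero-point energy I have a barrier in electronic energy with zero-point energy above the reactant at its lowest located minimum at ωB97M-V/def2-TZVP//B3LYP-D3(BJ)/def2-SVP in the gas phase that comes to 42.0 kcal/mol. Enthalpy gives a barrier in enthalpy above the reactant at its lowest located minimum at ωB97M-V/def2-TZVP//B3LYP-D3(BJ)/def2-SVP in the gas phase that comes to 42.6 kcal/mol. Free energy brings a barrier in free energy (harmonic, 1 atm) above the reactant at its lowest located minimum at ωB97M-V/def2-TZVP//B3LYP-D3(BJ)/def2-SVP in the gas phase that comes to 40.5 kcal/mol. The treatment of low modes comes next, and I note a barrier in free energy (low modes after Grimme, 1 atm) above the reactant at its lowest located minimum at ωB97M-V/def2-TZVP//B3LYP-D3(BJ)/def2-SVP in the gas phase that comes to 41.1 kcal/mol.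

One term remains. A standard state is the reference pressure or concentration that a free energy assumes for each species, and for dissolved species that reference is a concentration.

I switch the reference and note a barrier in free energy (harmonic, 1 M) above the reactant at its lowest located minimum at ωB97M-V/def2-TZVP//B3LYP-D3(BJ)/def2-SVP in the gas phase that comes to 40.5 kcal/mol. The last entry on my list is a barrier in free energy (low modes after Grimme, 1 M) above the reactant at its lowest located minimum at ωB97M-V/def2-TZVP//B3LYP-D3(BJ)/def2-SVP in the gas phase that comes to 41.1 kcal/mol.

Now I follow the step to its end.

The path shows a reaction energy in electronic energy between the minima at the two ends of the path at B3LYP-D3(BJ)/def2-SVP in the gas phase that comes to 7.7 kcal/mol.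

The path also shows a reaction energy in electronic energy between the minima at the two ends of the path at ωB97M-V/def2-TZVP//B3LYP-D3(BJ)/def2-SVP in the gas phase that comes to 18.2 kcal/mol.

I find a reaction energy in electronic energy between the separate, relaxed molecules of the two sides at ωB97M-V/def2-TZVP//B3LYP-D3(BJ)/def2-SVP in the gas phase that comes to 22.3 kcal/mol.

The blind forecast of -6.0 kcal/mol for the reaction energy in electronic energy between the separate, relaxed molecules of the two sides at ωB97M-V/def2-TZVP//B3LYP-D3(BJ)/def2-SVP in the gas phase came out 28.3 kcal/mol too low.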